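`C[N:2]=[N+:4]=[N-:9].COC(=O)OC[C:5]#[CH:6]`

The ring to look at is the one the reacting atoms form at the saddle point: five atoms, with N2, N4 and N9 from one molecule and C5 and C6 from the other. Which molecules supply them? The drawn step says so: `C[N:2]=[N+:4]=[N-:9].COC(=O)OC[C:5]#[CH:6]>>COC(=O)OC[c:5]1[n:9][n:4][n:2](C)[cH:6]1`. The step drawn here, read from left to right, is a 1,3-dipolar cycloaddition of an azide to an alkyne. Two bonds form, N2-C6 and N9-C5. N2 carries the methyl group, C6 carries a hydrogen, and C5 carries the side chain.

The saddle point and the minima on both sides were optimised at B3LYP-D3(BJ)/def2-SVP in gas phase. Every other level here is a single point on those structures. Three things have to be known. How high is the barrier at the geometry's own level? What does each other level give on the same structures? And how large is each shift? Unless the sentence names something else, read every energy as electronic energy at B3LYP-D3(BJ)/def2-SVP in the gas phase and every barrier as measured from the separated molecules. The saddle point then stands at a barrier that comes to 12.0 kcal/mol above the separated molecules, in electronic energy at B3LYP-D3(BJ)/def2-SVP in the gas phase.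

What is left once the dispersion term is taken away? The first single point yields a barrier that comes to 16.9 kcal/mol above the separated molecules, in electronic energy at B3LYP/def2-SVP//B3LYP-D3(BJ)/def2-SVP in the gas phase. The second brings a barrier that comes to 14.7 kcal/mol above the separated molecules, in electronic energy at PBE0-D3(BJ)/def2-TZVP//B3LYP-D3(BJ)/def2-SVP in the gas phase. The third carries a barrier that comes to 17.3 kcal/mol above the separated molecules, in electronic energy at M06-2X/6-311+G(d,p)//B3LYP-D3(BJ)/def2-SVP in the gas phase. The fourth has a barrier that comes to 17.4 kcal/mol above the separated molecules, in electronic energy at ωB97X-D/6-311+G(d,p)//B3LYP-D3(BJ)/def2-SVP in the gas phase. The fifth and last single point shows a barrier that comes to 19.5 kcal/mol above the separated molecules, in electronic energy at ωB97X-D/def2-TZVP//B3LYP-D3(BJ)/def2-SVP in the gas phase.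

Now the other end of the path, where the triazole ring of the product is closed. The geometry's own level has a reaction energy that comes to -79.7 kcal/mol between the separate, relaxed molecules of the two sides, in electronic energy at B3LYP-D3(BJ)/def2-SVP in the gas phase, and the first single point has a reaction energy that comes to -74.3 kcal/mol between the separate, relaxed molecules of the two sides, in electronic energy at B3LYP/def2-SVP//B3LYP-D3(BJ)/def2-SVP in the gas phase. The second and third bring a reaction energy that comes to -82.4 kcal/mol between the separate, relaxed molecules of the two sides, in electronic energy at PBE0-D3(BJ)/def2-TZVP//B3LYP-D3(BJ)/def2-SVP in the gas phase, and then a reaction energy that comes to -79.3 kcal/mol between the separate, relaxed molecules of the two sides, in electronic energy at M06-2X/6-311+G(d,p)//B3LYP-D3(BJ)/def2-SVP in the gas phase. The fourth and fifth bring a reaction energy that comes to -80.6 kcal/mol between the separate, relaxed molecules of the two sides, in electronic energy at ωB97X-D/6-311+G(d,p)//B3LYP-D3(BJ)/def2-SVP in the gas phase, and then a reaction energy that comes to -78.3 kcal/mol between the separate, relaxed molecules of the two sides, in electronic energy at ωB97X-D/def2-TZVP//B3LYP-D3(BJ)/def2-SVP in the gas phase.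

How large is each shift of the barrier, then, against the geometry's own level? The dispersion term comes first, and at B3LYP-D3(BJ)/def2-SVP, in electronic energy, the D3(BJ) dispersion term lowers the barrier, counted from the separated molecules, by 4.9 kcal/mol. Taking the levels in the same order, going from B3LYP-D3(BJ)/def2-SVP to PBE0-D3(BJ)/def2-TZVP//B3LYP-D3(BJ)/def2-SVP, in electronic energy in the gas phase, raises the barrier, counted from the separated molecules, by 2.7 kcal/mol. For the third single point, going from B3LYP-D3(BJ)/def2-SVP to M06-2X/6-311+G(d,p)//B3LYP-D3(BJ)/def2-SVP, in electronic energy in the gas phase, raises the barrier, counted from the separated molecules, by 5.3 kcal/mol. For the fourth, going from B3LYP-D3(BJ)/def2-SVP to ωB97X-D/6-311+G(d,p)//B3LYP-D3(BJ)/def2-SVP, in electronic energy in the gas phase, raises the barrier, counted from the separated molecules, by 5.4 kcal/mol. And for the fifth, going from B3LYP-D3(BJ)/def2-SVP to ωB97X-D/def2-TZVP//B3LYP-D3(BJ)/def2-SVP, in electronic energy in the gas phase, raises the barrier, counted from the separated molecules, by 7.5 kcal/mol.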